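The bonds to be made and reduced in `C[C:8](C/[CH:1]=[CH:4]\N)=[C:5]=O>>C[C@@:8]12C[C@@H:1]1[C@H:4](N)[C:5]2=O` are C8-C1 and C4-C5, which are new, and C8-C5 and C4-C1, which are double on the left and single on the right. The bonds that change in this step: two carbon-carbon bonds form and two carbon-carbon double bonds become single bonds; the members of its class, steps that start from one molecule, drawn from a public data set and recomputed here, share this pattern. The class takes in which changing bonds share an atom and leaves out all else in a structure; in size the members go up to 9 non-hydrogen atoms.

What is the reactant? It is one open chain that carries a ketene unit and a second carbon-carbon double bond. C5 is the central carbon of the ketene, double-bonded to the oxygen and to C8. C8 bears a methyl group and a methylene group, and that methylene group links it to C1.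

What sits at the other double bond? C1 and C4 each carry one hydrogen, and C4 also bears the amino group. As drawn, the amino group and the methylene group stand on the same side of C4-C1.

What is new in the product? A four-membered ring of C8, C1, C4 and C5 holds a ketone at C5, and a three-membered ring of C8, the methylene carbon and C1 shares C8-C1 with it. C8 now has four carbon neighbours, and C1 and C4 each keep one hydrogen.

What does the saddle point hold? There the reacting atoms form a ring of four atoms.

Gas phase, electronic energies, barriers from the minimum at the reactant end of the path; the geometries come from B3LYP-D3(BJ)/def2-SVP.

From M06-2X/def2-TZVP to ωB97M-V/def2-TZVP this step's barrier goes from 39.7 kcal/mol to 38.4 kcal/mol: by -1.3 kcal/mol. The 53 steps of its class computed alike show -0.8 kcal/mol in the median for that change, eight of ten between -2.1 kcal/mol and +1.3 kcal/mol: this step lies inside that span. The allowance, 2.1 kcal/mol, is larger than the class's median move, -0.8 kcal/mol: on a next step of this class computed alike expect the barrier at ωB97M-V/def2-TZVP within 2.1 kcal/mol of the barrier at M06-2X/def2-TZVP with the median added, as in eight of ten or more of these steps; on a single step the median may bring the sum nearer or take it further off. If nothing is added, this step's barrier at M06-2X/def2-TZVP is 1.3 kcal/mol off the one at ωB97M-V/def2-TZVP; the sum with the median, 38.9 kcal/mol, is 0.5 kcal/mol off, within the allowance. This step belongs to the 53 steps counted.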